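The molecule `[CH2:4]=[C:1]([CH2:8][N+:3](C)(C)[O-:6])C(=O)CC` carries a propanoyl group on C1, the central carbon of its allyl unit, and the molecule `[CH2:4]=[C:1](CC(C)C)[CH2:8][N+:3](C)(C)[O-:6]` carries an isobutyl group on the same carbon. In each, C1 is joined to C4 by a double bond and to C8 by a single bond. C8 bears N3, a positively charged nitrogen with two methyl groups and the negatively charged oxygen O6. The reaction as drawn for the propanoyl member is `CCC(=O)[C:1](=[CH2:4])[CH2:8][N+:3](C)(C)[O-:6]>>CCC(=O)[C:1]([CH2:4][O:6][N:3](C)C)=[CH2:8]`, and for the isobutyl member it is `CC(C)C[C:1](=[CH2:4])[CH2:8][N+:3](C)(C)[O-:6]>>CC(C)C[C:1]([CH2:4][O:6][N:3](C)C)=[CH2:8]`. In both, C4-O6 forms and C8-N3 breaks, while C4-C1 drops to a single bond and C1-C8 rises to a double bond. O6 therefore stays bonded to N3 and becomes the link between N3 and C4. The varied group stands on neither of these two carbons: it sits on C1, the atom bonded to both C4 and C8, next to the carbons that gain and lose a bond. In the propanoyl member the atom attached to C1 is a ketone carbon; in the isobutyl member it is a methylene carbon.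

From these structures the forecaster reasoned that the oxide oxygen would attack C4 and push negative charge onto C1. The forecaster argued that a ketone on C1 would make C4 an electrophilic beta carbon and would spread that charge over the carbonyl. The isobutyl group was thought to offer the charge no place to go. The forecaster concluded that the propanoyl member would have the lower barrier, and it guessed a size for the gap.

Here the level is ωB97M-V/def2-TZVP//B3LYP-D3(BJ)/def2-SVP in the gas phase, energies are told in electronic energy and a barrier is measured from the reactant at its lowest located minimum, save where something else is named. Turning to the two computed barriers: the blind forecast that the propanoyl member would have the lower barrier holds: the barrier in electronic energy above the reactant at its lowest located minimum at ωB97M-V/def2-TZVP//B3LYP-D3(BJ)/def2-SVP in the gas phase for the propanoyl member, 17.3 kcal/mol, is lower than that for the isobutyl member, 25.4 kcal/mol. The blind forecast of 3.0 kcal/mol for the gap by which the propanoyl member would lie below the other, both barriers taken in electronic energy above the reactant at its lowest located minimum at ωB97M-V/def2-TZVP//B3LYP-D3(BJ)/def2-SVP in the gas phase, came out 5.1 kcal/mol too small. In the calculation, the barrier in electronic energy above the reactant at its lowest located minimum at ωB97M-V/def2-TZVP//B3LYP-D3(BJ)/def2-SVP in the gas phase of the isobutyl member lies 8.1 kcal/mol above that of the propanoyl member. The barrier in electronic energy above the reactant at its lowest located minimum at B3LYP-D3(BJ)/def2-SVP in the gas phase for the isobutyl member, 15.1 kcal/mol, is higher than that for the propanoyl member, 10.0 kcal/mol.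

The two transition states come next, and bond orders are Wiberg bond orders in the IAO basis and charges are IAO charges, at B3LYP-D3(BJ)/def2-SVP. At the carbon that takes up the oxygen, the share of its change in bond order that C4-O6 has made at the transition state of the propanoyl member, 41%, is larger than that at the transition state of the isobutyl member, 29%. At the carbon that lets go of the nitrogen, the share of its change in bond order that C8-N3 has made at the transition state of the isobutyl member, 60%, is larger than that at the transition state of the propanoyl member, 45%. At the transition state of the propanoyl member, C8-N3 and C4-O6 are about equally far along, and C8-N3 is further along than C4-O6 at the transition state of the isobutyl member. The transition state is central in both members. Where the step ends, the reaction energy in electronic energy between the reactant and the product, each at its lowest located minimum at ωB97M-V/def2-TZVP//B3LYP-D3(BJ)/def2-SVP in the gas phase for the propanoyl member, -10.6 kcal/mol, and that for the isobutyl member, -11.1 kcal/mol, are about the same.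

Back at the transition states, C4 and C8 each carry a charge. For C4, the charge on C4 at the transition state of the propanoyl member, -0.13 e, is more positive than that at the transition state of the isobutyl member, -0.20 e. For C8, the charge on C8 at the transition state of the propanoyl member, -0.19 e, is more positive than that at the transition state of the isobutyl member, -0.26 e. The two members are about the same in the charge on N3 and the charge on O6, all at the transition state. How does the charge on C8 at the transition state go with the barrier in this pair?

In this pair the lower barrier in electronic energy above the reactant at its lowest located minimum at ωB97M-V/def2-TZVP//B3LYP-D3(BJ)/def2-SVP in the gas phase goes with the less negative charge on C8 at the transition state.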